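The bonds to be made and broken can be read from the labels of `[CH3:4][OH:3].CCCC[C:1](C)=[O:9]>>[CH2:4]=[O:3].CCCC[C@H:1](C)[OH:9]`. As drawn, from left to right, this step is an uncatalysed transfer of two hydrogens from an alcohol to a carbonyl group. H4-C1 and H3-O9 are the two bonds that form; H4-C4 and O3-H3 are the two that break.

The left side holds two neutral molecules. `[CH3:4][OH:3]` is methanol: C4 carries three hydrogens, one of them named H4, and O3 carries H3. `CCCC[C:1](C)=[O:9]` is a ketone: its carbonyl carbon C1 bears a methyl group and a straight butyl chain and is double-bonded to O9. Neither molecule has a ring, and neither carries a formal charge.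

The two hydrogens have different origins and different destinations. H4 is passed from carbon to carbon, from C4 to C1. H3 is passed from oxygen to oxygen, from O3 to O9. The methyl group and the butyl chain on C1 stay as drawn, and the other two hydrogens on C4 stay on that carbon. The equation shows no metal, acid or base.

In `[CH2:4]=[O:3]`, which is formaldehyde, C4-O3 rises to a double bond; C4 bears two hydrogens and O3 bears none. In `CCCC[C@H:1](C)[OH:9]`, a secondary alcohol, C1-O9 drops to a single bond. C1 now bears four different groups: the former H4, O9, the methyl group and the butyl chain. O9 bears the former H3. The drawing gives C1 one defined configuration.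

Counted from the separated molecules: electronic energies, gas phase, geometries from B3LYP-D3(BJ)/def2-SVP throughout. The barrier of this step: 24.4 kcal/mol at B3LYP-D3(BJ)/def2-SVP; 33.2 kcal/mol at ωB97M-V/def2-TZVP; the move, +8.8 kcal/mol. Eight of ten of the 123 steps of its class computed alike show a move between +8.6 kcal/mol and +10.0 kcal/mol, with a median of +9.2 kcal/mol: this step lies inside that span. What to allow for on a next step of this class computed alike: 0.8 kcal/mol around the barrier at B3LYP-D3(BJ)/def2-SVP with the class's median added, as in eight of ten or more of these steps. This step's own sum, 33.6 kcal/mol, misses its barrier at ωB97M-V/def2-TZVP by 0.4 kcal/mol: within the allowance; without the median added the miss is 8.8 kcal/mol; this step is one of the 123 steps counted.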